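In `CS[C:6]([O:4][CH2:5][C:3](C1CC1)=[CH2:9])=[S:8]>>CS[C:6](=[O:4])[S:8][CH2:9][C:3](C1CC1)=[CH2:5]`, the reactant's carbon C6 bears a methylsulfanyl group beside its two reacting heteroatoms, the doubly bonded sulfur S8 and the singly bonded oxygen O4, and the alkene carbon C3 bears a cyclopropyl group. The step drawn here, read from left to right, is a [3,3] rearrangement of an O-allylic thiono compound to the S-allylic thiolo compound, drawn as one step. In the reactant, O4 links C6 to the methylene carbon C5, which is singly bonded to C3, and the terminal methylene carbon C9 is doubly bonded to C3. S8-C9 forms, joining the sulfur to that methylene end. O4-C5 breaks. Around C6, C6-O4 rises to a double bond and S8-C6 drops to a single bond. In the three-carbon unit, C5-C3 rises to a double bond and C3-C9 drops to a single bond. The product has C6 as a carbonyl carbon bonded to two sulfur atoms, S8 links C6 to the methylene carbon C9, and C5 is the terminal methylene carbon of the alkene. Every barrier here is an electronic energy at B3LYP-D3(BJ)/def2-SVP; every structure stays as optimised in the gas phase; a solvent model changes the energy alone; the zero of every barrier is the reactant at its lowest located minimum. The barrier of this step is 25.9 kcal/mol in the gas phase, 24.0 kcal/mol in a conductor-like polarizable continuum model of acetonitrile, a shift of -1.9 kcal/mol with the change of medium. Looking at all 367 counted steps of this class, the same change of medium shifts the barrier by -1.6 kcal/mol in the median, and by -2.5 kcal/mol to -0.5 kcal/mol in eight of ten; this step belongs to those counted and lies within that span. If a further step of this class is in question, the barrier in the gas phase less 1.6 kcal/mol serves as the estimate of the one in the conductor-like model of acetonitrile, in most cases within 1.1 kcal/mol (so far does the span reach from its median); that margin is on the change of medium alone; the margin of this class is larger than half of its median shift (1.1 kcal/mol against 1.6 kcal/mol): in eight of ten counted steps the barrier shifts the same way, by -2.5 kcal/mol at one end and -0.5 kcal/mol at the other. For the step at hand, 25.9 kcal/mol less 1.6 kcal/mol gives 24.3 kcal/mol; computed in the conductor-like model of acetonitrile, the barrier is 24.0 kcal/mol; the two lie 0.3 kcal/mol apart, inside the margin; the barrier in the gas phase, left as it is, lies 1.9 kcal/mol from the value computed in the conductor-like model of acetonitrile.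

How often such an estimate holds was counted on some computed cases of the class; for further cases it may hold less often.

The transition state computed for this step is a boat.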